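A blind forecast of this step starts from the drawn structures and the bonds that change, and it has access to no number of the calculation: no energy, no length and no bond order. The structures are these: `C[N:3]=[N+:2]=[N-:9].Clc1ccccc1C[C:6]#[CH:5]>>C[n:3]1[n:2][n:9][c:6](Cc2ccccc2Cl)[cH:5]1`. The step drawn here, read from left to right, is a 1,3-dipolar cycloaddition of an azide to an alkyne. Partner A is `C[N:3]=[N+:2]=[N-:9]`, which bears N2, N3 and N9, and partner B is `[CH:5]#[C:6]Cc1ccccc1Cl`, which bears C5 and C6. In partner A a chain of three nitrogen atoms runs from N3, which carries the methyl group, through N2, which bears the formal positive charge, to the terminal N9, which bears the formal negative charge. In partner B, C5 is the terminal alkyne carbon and carries the hydrogen, while C6 carries the methylene group that links the alkyne to the chlorophenyl ring. N3-C5 and N9-C6 form, and the product has a ring of five atoms: N3, N2, N9, C6 and C5. In that ring the methyl group stands on N3, and the chlorophenyl ring hangs by its methylene group from C6.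

From these structures one would expect neither partner to be strongly activated. The forecaster reasoned that the alkyne carried only an alkyl substituent. The forecaster reasoned that the methylene group would insulate the alkyne from the chlorophenyl ring, and that the azide was a simple alkyl azide. With no strong donor and acceptor pairing, the frontier orbital gap should be large. The forecaster argued that a large gap would push the barrier up. The forecaster expected two molecules combining into one to lose translational and rotational entropy, and that loss should add to the free energy of the barrier. The forecaster expected both forming bonds to be long at the transition state. The forecaster expected N9-C6 to be the longer of the two, at the carbon with the benzyl arm. The forecaster concluded that the transition state would be central, neither early nor late.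

The calculation locates a saddle point with a single imaginary frequency of 408i cm-1, and the path has a single stage. The forming bonds are the place to begin. The optimised structure has N3-C5 at 2.19 Å at the transition state. The forecast of 2.20 Å for N3-C5 was 0.01 Å too long, which counts as a hit. At the substituted alkyne carbon, the same structure has N9-C6 at 2.20 Å. The forecast of 2.30 Å for N9-C6 was 0.10 Å too long, which counts as a hit. In the product the ring closes with N3-C5 at 1.36 Å at the product end of the path and N9-C6 at 1.36 Å.

Length alone leaves open how far each bond has come, and bond orders take up that question. The bond orders are of Wiberg's kind, in the IAO basis and the charges are IAO charges, at B3LYP-D3(BJ)/def2-SVP. The saddle point carries a bond order of 0.28 for N3-C5 at the transition state and a bond order of 0.28 for N9-C6. Within the two partners it has a bond order of 1.47 for N3-N2, a bond order of 2.11 for N2-N9 and a bond order of 2.55 for C5-C6. Measured along the path from one end to the other, N3-C5 stands at 22% of its change in bond order, and N9-C6 stands at 21% of its change in bond order. At the transition state, N3-C5 and N9-C6 are about equally far along, with a synchronicity of 0.98 at the transition state. On average the two forming bonds stand at 21% of their change in bond order at the transition state. The blind forecast that the transition state would be central does not hold: the saddle point is early.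

Charges on the reacting atoms come next. N3 holds -0.27 e on N3 at the reactant end of the path and then -0.19 e on N3 at the transition state. C5 holds -0.24 e on C5 at the reactant end of the path and then -0.20 e on C5 at the transition state. Between the partners the saddle point shows a net charge of 0.00 e on partner A at the transition state and a net charge of 0.00 e on partner B at the transition state.

Energy is the remaining question. Unless something else is named, an energy here is a free energy (low modes after Grimme, 1 atm) at ωB97M-V/def2-TZVP on geometries from B3LYP-D3(BJ)/def2-SVP in the gas phase and a barrier is counted from the separated molecules. The calculation sets the whole step at a -57.0 kcal/mol reaction energy in free energy (low modes after Grimme, 1 atm) between the separate, relaxed molecules of the two sides at ωB97M-V/def2-TZVP//B3LYP-D3(BJ)/def2-SVP in the gas phase. Reaching the saddle geometry costs each partner its own share: the electronic distortion energy of partner A at B3LYP-D3(BJ)/def2-SVP in the gas phase, 17.9 kcal/mol, is larger than that of partner B, 8.6 kcal/mol. The 17.9 kcal/mol of electronic energy to distort partner A, the 8.6 kcal/mol of electronic energy to distort partner B and the electronic interaction energy of -11.6 kcal/mol between them add up to the barrier of 14.9 kcal/mol in electronic energy above the separated molecules at B3LYP-D3(BJ)/def2-SVP in the gas phase. The continuum media enter at this point. At B3LYP-D3(BJ)/def2-SVP, in electronic energy, a conductor-like polarizable continuum model of acetonitrile in place of the gas phase raises the barrier, counted from the separated molecules, by 1.1 kcal/mol. Now the climb in free energy. The barrier in free energy (low modes after Grimme, 1 atm) above the separated molecules in the gas phase, always with the saddle point and the minima on both sides as optimised at B3LYP-D3(BJ)/def2-SVP, comes to 28.4 kcal/mol at B3LYP-D3(BJ)/def2-SVP, 32.7 kcal/mol at M06-2X/6-31G(d), 36.7 kcal/mol at M06-2X/def2-TZVP, 32.3 kcal/mol at ωB97X-D/def2-SVP and 33.9 kcal/mol at ωB97M-V/def2-TZVP. The blind forecast of 39.0 kcal/mol for the barrier in free energy (low modes after Grimme, 1 atm) above the separated molecules at ωB97M-V/def2-TZVP//B3LYP-D3(BJ)/def2-SVP in the gas phase was 5.1 kcal/mol too high.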